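For `CC(C)(C)OC[C:6]#[CH:8].C[BH:4]C>>CC(C)(C)OC/[CH:6]=[CH:8]/[B:4](C)C`, how far have the bonds to boron and to hydrogen come at the transition state, and what does the step cost?

As drawn, from left to right, this step is a hydroboration of an alkyne by a free monomeric borane, boron and hydrogen adding to one side over four centres. Partner A is `[CH:8]#[C:6]COC(C)(C)C`, which bears C6 and C8, and partner B is `C[BH:4]C`, which bears B4 and H4. C8 is the terminal alkyne carbon and carries its own hydrogen, while C6 carries the methylene group that leads to the oxygen of the tert-butyl ether. B4 bears two methyl groups and H4. Two bonds must form, C8-B4 and C6-H4, and B4-H4 must break. The bond between C6 and C8 is drawn triple on the left and double on the right.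

Does all this happen in a single passage, and what does the saddle point look like? The path runs in one stage, and the saddle point has a single imaginary frequency of 299i cm-1. The bond that must break starts with B4-H4 measuring 1.21 Å at the reactant end of the path. The optimised saddle point has C8-B4 at 1.77 Å and C6-H4 at 1.85 Å and B4-H4 at 1.25 Å at the transition state. The finished bonds have C8-B4 measuring 1.56 Å at the product end of the path and C6-H4 measuring 1.10 Å.

Which new bond has come further? To gauge this, note that bond orders are Wiberg bond orders in the IAO basis and charges are IAO charges, at B3LYP-D3(BJ)/def2-SVP. C8-B4 has made 49% of its change in bond order at the transition state, and C6-H4 has made 12% of its change in bond order. At the transition state, C8-B4 is further along than C6-H4. Where between reactant and product does the saddle point lie? On average the three forming and breaking bonds stand at 28% of their change in bond order at the transition state, and this is an early transition state.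

Which partner gives electrons? The gap from the HOMO of partner B to the LUMO of partner A at B3LYP-D3(BJ)/def2-SVP, 9.0 eV, is larger than the gap from the HOMO of partner A to the LUMO of partner B at B3LYP-D3(BJ)/def2-SVP, 6.5 eV. In the calculation, B4 carries 0.20 e on B4 at the reactant end of the path and 0.03 e on B4 at the transition state.

Energies come next. The setting, unless another is named: electronic energy, ωB97M-V/def2-TZVP//B3LYP-D3(BJ)/def2-SVP, the gas phase, with a barrier measured from the separated molecules. What does it cost to bend each partner into shape? The electronic distortion energy of partner B at B3LYP-D3(BJ)/def2-SVP in the gas phase, 20.5 kcal/mol, is larger than that of partner A, 6.3 kcal/mol. Between the bent partners the calculation finds an electronic interaction energy of -27.5 kcal/mol between the two distorted partners at the transition state at B3LYP-D3(BJ)/def2-SVP in the gas phase.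

How high is the climb? The step has a barrier that comes to 0.6 kcal/mol above the separated molecules, in electronic energy at ωB97M-V/def2-TZVP//B3LYP-D3(BJ)/def2-SVP in the gas phase. The same saddle point also stands at a barrier that comes to 5.4 kcal/mol above the complex of the two partners, in electronic energy at ωB97M-V/def2-TZVP//B3LYP-D3(BJ)/def2-SVP in the gas phase. Where does the step end? The path closes with a reaction energy that comes to -52.7 kcal/mol between the separate, relaxed molecules of the two sides, in electronic energy at ωB97M-V/def2-TZVP//B3LYP-D3(BJ)/def2-SVP in the gas phase.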